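Two bonds have to be made in `CC[C:7]#[N+:8][N-:9]C.c1coc([CH:2]=[O:1])n1>>CC[C:7]1=[N:8][N:9](C)[C@@H:2](c2ncco2)[O:1]1`: C7-O1 and N9-C2. Nothing is cut outright, but O1-C2 drops to a single bond, and C7-N8, drawn triple on the left, ends up double in the product.

As drawn, from left to right, this step is a 1,3-dipolar cycloaddition of a nitrile imine to a carbonyl group.

Partner A is `CC[C:7]#[N+:8][N-:9]C`, which bears C7, N8 and N9, and partner B is `[O:1]=[CH:2]c1ncco1`, which bears O1 and C2. Looking at the drawing as someone who makes molecules, I check what sits on the reacting atoms. C7 carries an ethyl group and N9 a methyl group. C2 carries one hydrogen and a five-membered ring with one oxygen and one nitrogen, attached through the carbon between those two atoms. The product holds a new five-membered ring made of C7, N8, N9, C2 and O1.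

That leaves several practical questions. How long are the new bonds at the saddle point, and how far has each one come? Does anything sit on the path between the two ends? Which partner gives electrons, and what does it cost to bend each partner into shape?

Take the lengths. The optimised saddle point has 2.17 Å for C7-O1 and 2.14 Å for N9-C2 at the transition state. The product has C7-O1 measuring 1.38 Å at the product end of the path and N9-C2 measuring 1.47 Å.

Now for progress. Here by bond order is meant the Wiberg bond order in the IAO basis, by charge the IAO charge, at B3LYP-D3(BJ)/def2-SVP. C7-O1 has covered 20% of the way to its product bond order at the transition state, and N9-C2 has covered 33% of the way to its product bond order. The old multiple bonds stand at a bond order of 2.19 for C7-N8 and a bond order of 1.58 for O1-C2. The two forming bonds have made 26% of their change in bond order on average, and the saddle point is early. As for the route between the two ends, the path runs in one stage.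

Next, the electrons. Partner A has given up 0.24 e of charge at the transition state, and partner B has taken up 0.24 e of charge at the transition state. On the orbital side, the gap from the HOMO of partner A to the LUMO of partner B at B3LYP-D3(BJ)/def2-SVP, 3.4 eV, is smaller than the gap from the HOMO of partner B to the LUMO of partner A at B3LYP-D3(BJ)/def2-SVP, 7.3 eV.

Now the energies, and the level is ωB97M-V/def2-TZVP//B3LYP-D3(BJ)/def2-SVP in the gas phase and the energies are given in electronic energy, unless something else is named; a barrier is counted from the separated molecules. What does the bending cost? The electronic distortion energy of partner B at B3LYP-D3(BJ)/def2-SVP in the gas phase, 4.8 kcal/mol, is smaller than that of partner A, 15.7 kcal/mol. The two bent partners meet with an electronic interaction energy of -25.2 kcal/mol between the two distorted partners at the transition state at B3LYP-D3(BJ)/def2-SVP in the gas phase.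

How high is the climb? The calculation arrives at a barrier of -2.6 kcal/mol in electronic energy above the separated molecules at ωB97M-V/def2-TZVP//B3LYP-D3(BJ)/def2-SVP in the gas phase. Beside it stands a barrier of 4.2 kcal/mol in electronic energy above the complex of the two partners at ωB97M-V/def2-TZVP//B3LYP-D3(BJ)/def2-SVP in the gas phase.

The separated molecules first bind to a complex that lies 6.8 kcal/mol below them; the saddle point lies above that complex and below the separated molecules: hence the minus sign.

And where does the step end? The final figure is a -61.7 kcal/mol reaction energy in electronic energy between the separate, relaxed molecules of the two sides at ωB97M-V/def2-TZVP//B3LYP-D3(BJ)/def2-SVP in the gas phase.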